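Frontier orbitals come first, and for those I need the two molecules on the page. The step as drawn is `CC(=O)[C:1]#[N+:9][S-:4].FC(F)(F)[N:5]=[CH2:8]>>CC(=O)[C:1]1=[N:9][S:4][CH2:8][N:5]1C(F)(F)F`. Partner A is `CC(=O)[C:1]#[N+:9][S-:4]`, which bears C1, S4 and N9, and partner B is `[CH2:8]=[N:5]C(F)(F)F`, which bears N5 and C8. As drawn, from left to right, this step is a 1,3-dipolar cycloaddition of a nitrile sulfide to an imine.

Now the orbitals. Partner A has the HOMO of partner A at -6.5 eV at B3LYP-D3(BJ)/def2-SVP and the LUMO of partner A at -2.7 eV at B3LYP-D3(BJ)/def2-SVP. Partner B has the HOMO of partner B at -8.4 eV at B3LYP-D3(BJ)/def2-SVP and the LUMO of partner B at -1.7 eV at B3LYP-D3(BJ)/def2-SVP. Which filled orbital lies closest to which empty one? The gap from the HOMO of partner A to the LUMO of partner B at B3LYP-D3(BJ)/def2-SVP, 4.9 eV, is smaller than the gap from the HOMO of partner B to the LUMO of partner A at B3LYP-D3(BJ)/def2-SVP, 5.6 eV. I note that and move on to the atoms.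

C1 carries the acetyl group, and it is joined to N9, which is joined to S4. N5 carries the trifluoromethyl group, and C8 is a methylene end. Two bonds form: C1-N5 and S4-C8. The product holds a five-membered ring. As drawn, C1-N9 is triple in partner A and double in the product. N5-C8 drops to a single bond. So I have four bonds to follow, and three questions. How long are the new bonds at the saddle point? How far has each come? Which partner gives electrons on the way there?

I take the lengths now. The optimised structure has 2.13 Å for C1-N5 and 2.58 Å for S4-C8 at the transition state. At the other end I find C1-N5 measuring 1.42 Å at the product end of the path and S4-C8 measuring 1.86 Å.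

Next, progress, and I fix my terms: the charges are IAO charges and the bond orders are of Wiberg's kind, in the IAO basis, at B3LYP-D3(BJ)/def2-SVP. C1-N5 stands at 26% of its change in bond order at the transition state, and S4-C8 stands at 32% of its change in bond order. On average the two forming bonds stand at 29% of their change in bond order. This is an early transition state. The two old multiple bonds show C1-N9 with a bond order of 2.17 at the transition state and N5-C8 with a bond order of 1.60. Does the path pass through any intermediate? The path runs in one stage.

Electron flow is next. I compare each atom with itself. On partner A, I read S4 with a charge of -0.03 e at the reactant end of the path and then S4 with a charge of 0.08 e at the transition state. On partner B, I read C8 with a charge of -0.05 e at the reactant end of the path and then C8 with a charge of -0.11 e at the transition state.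

Energies come last, and I start with what it costs to bend each partner into shape. Here the level is ωB97M-V/def2-TZVP//B3LYP-D3(BJ)/def2-SVP in the gas phase, energies are told in electronic energy and a barrier is measured from the complex of the two partners, save where something else is named. The electronic distortion energy of partner B at B3LYP-D3(BJ)/def2-SVP in the gas phase, 4.5 kcal/mol, is smaller than that of partner A, 14.5 kcal/mol. Against that cost stands an electronic interaction energy of -21.6 kcal/mol between the two distorted partners at the transition state at B3LYP-D3(BJ)/def2-SVP in the gas phase.

How high is the climb? The calculation puts it at a 9.4 kcal/mol barrier at ωB97M-V/def2-TZVP//B3LYP-D3(BJ)/def2-SVP in the gas phase, in electronic energy, above the complex of the two partners.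

Where does the step end? Its end point comes with a -37.5 kcal/mol reaction energy at ωB97M-V/def2-TZVP//B3LYP-D3(BJ)/def2-SVP in the gas phase, in electronic energy, between the minima at the two ends of the path.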